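`n1ccc(-c2sc3nnc(-c4cc(OC)ccc4Cl)n3n2)c[c:9]1[Cl:3].c1[n-:1]ccc1`

Which of the two bonds at C9 has changed further at the transition state? Let us write the step on the board and read it slowly: `n1ccc(-c2sc3nnc(-c4cc(OC)ccc4Cl)n3n2)c[c:9]1[Cl:3].c1[n-:1]ccc1>>[c:9]1(-[n:1]2cccc2)cc(-c2sc3nnc(-c4cc(ccc4Cl)OC)n3n2)ccn1.[Cl-:3]`. The change drawn is an attack by an anion on an aromatic carbon that carries a halogen.

What do we see around the reacting atoms? In the substrate, C9 belongs to a six-membered ring with one nitrogen. It is bonded directly to that ring nitrogen, and it bears Cl3. The pyrrolide is a five-membered ring, and its nitrogen, N1, carries the negative charge. Further out, a fused ring system containing sulfur links our ring to a benzene ring, which holds a methoxy group and a second chlorine. Neither of those two groups appears among the bonds that change. Only two bonds change, and both are at one carbon: C9-N1 forms and C9-Cl3 breaks. The products are the substituted ring and chloride.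

That leaves us with some open questions. How close is N1 to C9 in the transition structure? How far is Cl3 from C9 there? Which partner has given up charge? And what does this arrangement cost?

We take the distances one at a time. The substrate has C9-Cl3 at 1.74 Å at the reactant end. The saddle point has a C9-N1 separation of 2.03 Å and C9-Cl3 at 1.78 Å in the transition structure. For reference, we write beside these C9-N1 at 1.40 Å in the path's last minimum.

How much bonding do those distances carry? A word on terms: GFN2-xTB supplied both the charges and the Wiberg bond orders. We read a C9-N1 bond order of 0.37 at the saddle point, beside a C9-Cl3 bond order of 0.91.

Now the charge between the two partners. The pyrrolide has given up charge at the saddle point, and the substrate has taken up charge at the saddle point.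

How high is this saddle point, then? The source of structures and energies is the neural network potential OrbMol v2. For what comes next, barriers start from the complex of both partners, in gas-phase electronic energy, if nothing else is said. The calculation shows a barrier of 17.4 kcal/mol. And where does the step finish? On our board, the last entry is a reaction energy of -40.9 kcal/mol from the first minimum to the last, the products lying together as one complex. The barrier rests on a single starting conformer. The potential approximates ωB97M-V with def2-TZVPD. To agree with DFT on similar steps, the energy of the saddle point was lowered by three tenths of a kcal/mol.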